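`CC[N:5]=[N+:8]=[N-:4].C[C:1]([N+](=O)[O-])=[CH2:2]`

A nitro group and a methyl group sit on C1 of the alkene `C[C:1]([N+](=O)[O-])=[CH2:2]`, and the other alkene carbon, C2, is a methylene end with two hydrogens. An ethyl group sits on N5 of the azide `CC[N:5]=[N+:8]=[N-:4]`; N8 is the central nitrogen, with a formal positive charge, and N4 is the terminal nitrogen, with a formal negative charge. The right side of the equation is the single molecule `CC[N:5]1[N:8]=[N:4][C@@:1](C)([N+](=O)[O-])[CH2:2]1`. The step drawn here, read from left to right, is a 1,3-dipolar cycloaddition of an azide to an alkene. The product holds a five-membered ring of three nitrogens and two carbons, in the sequence N5, N8, N4, C1, C2. Two new bonds stand on the product side: N5-C2 forms, and N4-C1 forms. The alkene bond C2-C1 drops to a single bond, and N5-N8 drops to a single bond. N5 is bonded to three atoms in the product, all by single bonds. The formal charges on N8 and N4 are gone from the product. C1 has four different substituents in the product, and the drawing specifies one configuration at this carbon. Both levels are run on one set of geometries, from B3LYP-D3(BJ)/def2-SVP; the energies are electronic, in the gas phase; a reaction energy is the difference between the separate, relaxed molecules of the two sides. At M06-2X/def2-TZVP this step's reaction energy is -27.1 kcal/mol; at ωB97M-V/def2-TZVP it is -30.8 kcal/mol: a shift of -3.7 kcal/mol. In this class, with 636 steps counted, the same change of level shifts the reaction energy by -3.4 kcal/mol in the median, by -4.0 kcal/mol to -2.8 kcal/mol in eight of ten; this step, one of those counted, lies inside that span. Given a further step of the class, take 3.4 kcal/mol off the value at M06-2X/def2-TZVP, and the result estimates its reaction energy at ωB97M-V/def2-TZVP, give or take 0.6 kcal/mol, as far as that span reaches from the median; what the margin covers is the shift's spread among the counted steps, not the error of either level. Worked on this step, -27.1 kcal/mol less 3.4 kcal/mol makes -30.5 kcal/mol, where ωB97M-V/def2-TZVP gives -30.8 kcal/mol; the difference, 0.3 kcal/mol, is inside the margin.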